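`O=[N+]([O-])c1cccc([C:6](/[CH:4]=[CH:7]\[CH:3]=[CH2:9])=[O:2])c1`

In the left-hand structure, C6 is a ketone carbon: it holds O2 by a double bond, and it also carries a benzene ring, with a nitro group meta to the ketone, and the chain that starts at C4. That chain runs C4, C7, C3, C9, with double bonds at C4-C7 and C3-C9. C4, C7 and C3 each carry one hydrogen, and C9 is a methylene end with two hydrogens. The double bond C4-C7 is drawn cis, with C6 and C3 on the same side of it. The step as drawn is `O=[N+]([O-])c1cccc([C:6](/[CH:4]=[CH:7]\[CH:3]=[CH2:9])=[O:2])c1>>O=[N+]([O-])c1cccc([C:6]2=[CH:4][CH:7]=[CH:3][CH2:9][O:2]2)c1`. As drawn, from left to right, this step is a 6 pi electrocyclic ring closure.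

The left side is an open-chain dienone, an aryl ketone. The right side holds a six-membered ring of five carbons and one oxygen, with the nitro-bearing benzene ring as its substituent. On the product side, one bond is new: C9-O2 joins the methylene end to the ketone oxygen and closes the ring. The drawing shows no bond that breaks. C6-O2 drops to a single bond, which makes O2 a ring oxygen between C6 and C9. C4-C6 rises to a double bond. C3-C7 rises to a double bond. C7-C4 drops to a single bond. C9-C3 drops to a single bond.

Only the level of the energy changes: the geometries are those of B3LYP-D3(BJ)/def2-SVP; each reaction energy is taken between the reactant and the product, each at its lowest located minimum; the comparison is of electronic energies in the gas phase. This step's reaction energy reads -1.2 kcal/mol at B3LYP-D3(BJ)/def2-SVP and 0.7 kcal/mol at B3LYP-D3(BJ)/def2-TZVP, a shift of +1.9 kcal/mol; so the reaction energy changes sign with the level. Over 178 counted steps of this class, the shift has a median of +2.9 kcal/mol, eight of ten from +2.0 kcal/mol to +3.5 kcal/mol; this step, one of those counted, lies under that span. For a further step of this class, its reaction energy at B3LYP-D3(BJ)/def2-SVP plus 2.9 kcal/mol stands for the one at B3LYP-D3(BJ)/def2-TZVP; the margin is 0.9 kcal/mol, as far as that span reaches from the median; it is the shift's spread that the margin measures: how near either level comes to the true value is another matter. This step by the rule: -1.2 kcal/mol plus 2.9 kcal/mol comes to 1.7 kcal/mol; at B3LYP-D3(BJ)/def2-TZVP the calculation gives 0.7 kcal/mol, 1.0 kcal/mol away, outside the margin. For steps of this kind the more reliable ωB97M-V/def2-TZVP puts the reaction energy about 5 kcal/mol lower than B3LYP-D3(BJ)/def2-TZVP does, which would make it about -4 kcal/mol for this step. In electronic energy the step is therefore downhill, not uphill.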